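`COC(=O)CC[CH2:5][c:8]1[n:4][o:7][c:6](=O)[o:3]1`

Notes to self, reading the drawing. On C8 of the ring sits an alkyl chain: C5 is a methylene, joined through two further methylenes to the carbonyl carbon of a methyl ester. The ring neighbours of C8 are N4 and O3; N4 is bonded on to O7, O3 is bonded on to C6, and C6 and O7 are bonded to each other. C6 also carries an exocyclic carbonyl oxygen, which has no label. The ring as drawn has five members: two carbons, two oxygens and one nitrogen. The whole step as drawn: `COC(=O)CC[CH2:5][c:8]1[n:4][o:7][c:6](=O)[o:3]1>>COC(=O)CC[CH2:5][N:4]=[C:8]=[O:3].O=[C:6]=[O:7]`. As drawn, from left to right, this step is a loss of carbon dioxide from a dioxazolone to an isocyanate (the Lossen type).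

One molecule stands on the left and two stand on the right. Three bonds break and one forms. Inside the ring, N4-O7 breaks and C6-O3 breaks, and these two cuts divide the ring into two fragments. One fragment holds C6, O7 and the unlabelled oxygen; O7-C6 rises to a double bond, and this fragment is the carbon dioxide. The other holds N4, C8 and O3, still attached to the chain through C5. On that side C5-C8 breaks and C5-N4 forms, so the methylene end of the chain swaps a carbon partner for a nitrogen partner. C8-O3 rises to a double bond. In the new isocyanate, N4 bears C5 and C8, C8 has N4 and O3 as its two neighbours, and no ring remains. The two further methylenes and the methyl ester are drawn the same on both sides.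

Gas phase, electronic energies, barriers from the reactant at its lowest located minimum; the geometries come from B3LYP-D3(BJ)/def2-SVP. At B3LYP/def2-SVP this step's barrier is 40.7 kcal/mol, at B3LYP-D3(BJ)/def2-SVP 40.2 kcal/mol: a move by -0.5 kcal/mol. Among the 213 steps of its class computed alike the median move is -0.3 kcal/mol; between -0.6 kcal/mol and -0.2 kcal/mol lie eight of ten: this step lies inside that span. Between B3LYP/def2-SVP and B3LYP-D3(BJ)/def2-SVP the class's median move is small, -0.3 kcal/mol: on a next step of this class computed alike it is the allowance that counts: 0.3 kcal/mol around the barrier at B3LYP/def2-SVP with the median added, as in eight of ten or more of these steps. On this step itself 40.7 kcal/mol with the median added gives 40.4 kcal/mol, 0.2 kcal/mol from the 40.2 kcal/mol at B3LYP-D3(BJ)/def2-SVP: within that allowance; with nothing added the two barriers lie 0.5 kcal/mol apart; this step is one of the 213 steps counted.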